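`c1cc[c:2]([C@:5]2([CH3:7])[CH2:4][N:6]([C:3](Nc3ccncc3)=[O:1])[CH2:10][CH2:9][CH2:8]2)cc1`

We start with the rings on the board: a benzene ring and a piperidine ring joined directly through C2-C5, and a pyridine ring tied to N6 of the piperidine by a urea bridge running through C3. A methyl group, C7, shares C5 with the benzene ring. Here is the molecule: `c1cc[c:2]([C@:5]2([CH3:7])[CH2:4][N:6]([C:3](Nc3ccncc3)=[O:1])[CH2:10][CH2:9][CH2:8]2)cc1`. A neural network potential named OrbMol v2 produced both energies and geometries. The atoms that move are those of the piperidine ring itself, C5-C4-N6-C10-C9-C8, with C5 as the quaternary corner and N6 as the corner carrying the carbonyl of the urea. What happens here is a piperidine ring moving out of its chair. In our sketch of the start, C7 on C5 is equatorial and C2 on C5 is axial in the starting chair.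

A forecaster looked at this drawing and reasoned through the motion. The forecaster saw that the urea kept N6 nearly planar, which left no axial group on that corner, and the axial phenyl therefore felt a single true contact, with the axial hydrogen on C9, making the starting chair look unusually comfortable. That flat nitrogen also seemed to soften the torsions around C4-N6 and N6-C10, which promised a slightly lower half-chair barrier than a plain carbon ring has. Against this, the quaternary C5 resisted eclipsing, since any torsion eclipsing beside it forced methyl and phenyl against the adjacent C-H bonds, and that cost was judged to give back about what the nitrogen saved. The urea was taken to stay planar and conjugated, with the pyridyl arm following along and the phenyl rotating to ease contacts. The forecaster therefore settled on a barrier near the usual ring-flip value for a carbocycle. The twist-boat was placed the usual gap above the chair, as the start had little strain to release and the gain from the soft nitrogen was offset by gauche contacts at C5.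

Now we turn to what the calculation finds, and we set its numbers beside that forecast on the board. The ring sets out as a chair and finishes as a twist-boat. Barriers start from the starting form, in gas-phase electronic energy, where nothing else is named. The path between them crosses a 5.7 kcal/mol barrier in electronic energy. A single starting conformer stands behind the barrier. With thermal terms added we write down a free energy barrier of 6.0 kcal/mol at 298 K (low modes treated after Grimme). On the barrier in electronic energy the forecaster said 10.0 kcal/mol, which is 4.3 kcal/mol too high. Counted from the start, the final form is 3.1 kcal/mol higher in electronic energy. The guess for the end minus the start in electronic energy, 5.0 kcal/mol, lay 1.9 kcal/mol too high. We also pencil in a barrier of 2.6 kcal/mol in electronic energy for the way back. The free energy of the step at 298 K comes to 3.5 kcal/mol. For the shape of the path we go back to the ring atoms. At the saddle point the total pucker of the ring comes to 0.60 Å; it is 0.57 Å in the chair and 0.76 Å in the twist-boat. At the saddle point the departure from flat about N6-C3 comes to about 5°. The potential was built to copy ωB97M-V in def2-TZVPD. A chair with an axial group need not be the lower of the ring's two chairs. The step stops before the opposite chair, which was not calculated.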